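`C[Si](C)(C)CC[c:7]1[n:5][n:6][n:4](C)[n:1]1`

You are looking for the bonds that have to be made and broken, so keep C7-N5, N4-N6, C7-N1 and N6-N5 in view as you read the reaction: `C[Si](C)(C)CC[c:7]1[n:5][n:6][n:4](C)[n:1]1>>C[Si](C)(C)CC[C:7]#[N+:1][N-:4]C.[N:6]#[N:5]`.

The step drawn here, read from left to right, is a loss of dinitrogen from a 2,5-disubstituted tetrazole to a nitrile imine.

What is the starting molecule? It is a five-membered ring of one carbon and four nitrogens, and you walk round it as C7, N5, N6, N4, N1 and back to C7. Which ring atoms carry something beyond the ring? Two of them do. C7 carries a two-carbon chain that ends at a silicon atom bearing three methyl groups, and N4 carries a methyl group. N1, N5 and N6 carry no substituent.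

Now take the bonds one by one. C7-N5 breaks, and N4-N6 breaks. These are two ring bonds, and losing both opens the ring at two places and frees the pair N5 and N6. What becomes of that pair? It leaves as dinitrogen, with a triple bond between N6 and N5. What stays behind? An open chain runs from C7 through N1 to N4, and N1 stays bonded to N4. In this chain C7-N1 is drawn as a triple bond, N1 bears a formal positive charge and N4 a formal negative charge, while the two-carbon chain remains on C7 and the methyl group on N4. Does the step join any two atoms that were apart in the reactant? No, it does not: the two breaking bonds are the only connections that change, and one molecule becomes two.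

Both barriers are electronic energies in the gas phase, counted from the reactant at its lowest located minimum, on geometries from B3LYP-D3(BJ)/def2-SVP. From M06-2X/def2-TZVP to ωB97M-V/def2-TZVP this step's barrier goes from 50.8 kcal/mol to 51.7 kcal/mol: by +0.9 kcal/mol. Among the 171 steps of its class computed alike the median move is +1.3 kcal/mol; between +0.7 kcal/mol and +1.8 kcal/mol lie eight of ten: this step lies inside that span. A next step of this class computed alike: its barrier at M06-2X/def2-TZVP plus the class's median, give or take 0.6 kcal/mol, is what to expect at ωB97M-V/def2-TZVP: it held in eight of ten or more of these steps. For this step too the sum came within the allowance: 52.1 kcal/mol, 0.4 kcal/mol from its barrier at ωB97M-V/def2-TZVP; without the median added the miss is 0.9 kcal/mol; this step is one of the 171 steps counted.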